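Here is the molecule: `O=C(OC)c1ccc([c:8]([C:2]([NH:1][c:7]2[cH:6]c3c([nH]c2=[O:4])nc(nc3)OC)=[O:5])c1)Cl`. Start at the methyl ester on the benzene ring and walk round to the chlorine, which sits opposite the ester on the carbon next to C8. C8 carries the amide carbon C2 with its carbonyl oxygen O5, and C2 is bonded to N1, which holds H1 and the ring carbon C7. C7 belongs to a pyridone ring fused to a pyrimidine ring with a methoxy group. One neighbour of C7 bears the carbonyl oxygen O4; the other is C6 with its hydrogen. What happens here is a rotation about the bond from carbon to nitrogen in an N-aryl amide. The benzene ring rides on the carbon end of C2-N1, the fused rings on the nitrogen end. A neural network potential named OrbMol v2 gave both geometries and energies. Which group on N1 faces O5 at each end? Does the C2-N1 bond stretch on the way? Does N1 stay level with its neighbours at the top? Does H1 keep its contact with O4? What else turns along with it? What does the passage cost?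

C7 and H1 trade places: C7 is on the side of O5 in the form it leaves, H1 in the form it reaches. The torsion angle O5-C2-N1-H1 runs from about 180° through 67° at the saddle point to about -5°. At the transition state the dihedral angle O5-C2-N1-C7 comes to -60°; it is about 0° in the form it leaves and about -165° in the form it reaches. At the saddle point C7 and H1 straddle the carbonyl plane and lean toward O5. Now the bond itself. C2-N1 runs from 1.36 Å through 1.46 Å at the saddle point to 1.38 Å. At the transition state C2-O5 stands at 1.20 Å; it is 1.21 Å in the form it leaves and 1.21 Å in the form it reaches. C2-C8 stands at 1.49 Å in the transition structure, against 1.50 Å in the form it leaves and 1.50 Å in the form it reaches. Then the hinge atom. The total of the bond angles around N1 moves from 360° through about 335° in the transition state to 357°. The departure from flat about N1-C7 passes from about 0° in the form it leaves to about 40° at the transition state and to about 45° in the form it reaches. Now the fused rings. In the form it leaves the contact H1···O4 is 2.1 Å, at the transition state 3.7 Å, in the form it reaches 3.5 Å. Look outward along the chain. C8-C2 turns as well on the way. N1-C7 turns as well on the way. The potential approximates ωB97M-V in def2-TZVPD. Now the energies. Energies are gas-phase electronic energy, measured from the starting minimum, unless noted. The route crosses a saddle point 18.9 kcal/mol above the start in electronic energy and costs 18.9 kcal/mol as the free energy of activation at 298 K (Grimme's treatment of low modes). One initial conformer stands behind the barrier. Counted from the start, the final form is 6.9 kcal/mol higher in electronic energy. In free energy at 298 K the end lies at 6.7 kcal/mol against the start. The final form then faces 12.0 kcal/mol in electronic energy for the reverse step. Just one of the two paths over the top was followed.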